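I start with what the forecaster could see. It had the two structures, the bonds that change, the level and the medium. It had no number from the calculation. So I take the same view and read the drawing.

The step as drawn is `O=[C:8]1[CH:2]=[C:5](Cl)[C@H:3]1Oc1ccccc1>>O=[C:8]=[CH:2]/[C:5](Cl)=[CH:3]\Oc1ccccc1`. As drawn, from left to right, this step is an electrocyclic ring opening of a cyclobutenone to a vinylketene.

The reactant holds a four-membered ring. C8 carries the carbonyl oxygen. C2 carries a hydrogen. C5 carries the chlorine. C3 carries a hydrogen and the phenoxy group. The ring double bond joins C2 and C5. Now the changes. C8-C3 breaks, and the ring opens. C8-C2 rises to a double bond. C5-C3 rises to a double bond. C2-C5 drops to a single bond. The phenoxy group stays on C3 and the chlorine stays on C5.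

What did the forecaster make of this? It pictured a single transition state. The forecaster reasoned that C8-C3 would stretch and that the ring pi system would reorganize in the same movement. The forecaster pictured the terminal carbon rotating part way toward planarity. The forecaster reasoned that the phenoxy oxygen on C3 would act as a lone-pair donor. It reasoned that such a donor would prefer to rotate outward, away from the ketene. It judged that this path would be the disfavored inward rotation, since the phenoxy group would end up cis to C2. That inward turn should cost extra energy above the outward path. The forecaster thought the opening of the parent ring would already be demanding. It concluded that both costs would go into the barrier, and it guessed a value for the barrier from them. It expected the transition state to come roughly midway. The forecaster judged that the bond would be well stretched and that the rotation and ketene formation would be incomplete. It concluded that the transition state would be central, and it guessed a length for the breaking bond.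

Now I go to the calculation and take each item in turn. Energies are given in electronic energy at ωB97M-V/def2-TZVP//B3LYP-D3(BJ)/def2-SVP in the gas phase, unless something else is named, and a barrier is counted from the reactant at its lowest located minimum. I begin with the height. This opening costs a barrier in electronic energy above the reactant at its lowest located minimum at ωB97M-V/def2-TZVP//B3LYP-D3(BJ)/def2-SVP in the gas phase that comes to 34.0 kcal/mol. The blind forecast of 33.0 kcal/mol for the barrier in electronic energy above the reactant at its lowest located minimum at ωB97M-V/def2-TZVP//B3LYP-D3(BJ)/def2-SVP in the gas phase came out 1.0 kcal/mol too low, which counts as a hit. Across the whole step there is a reaction energy of -2.4 kcal/mol in electronic energy between the separate, relaxed molecules of the two sides at ωB97M-V/def2-TZVP//B3LYP-D3(BJ)/def2-SVP in the gas phase. The path runs in one stage.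

Next comes the breaking bond. The optimised structures have a C8-C3 distance of 1.57 Å at the reactant end of the path and a C8-C3 distance of 2.13 Å at the transition state. The forecast of 2.15 Å for C8-C3 came out 0.02 Å too long, which counts as a hit.

Now the electrons. The bond orders are of Wiberg's kind, in the IAO basis and the charges are IAO charges, at B3LYP-D3(BJ)/def2-SVP. On the carbonyl carbon I read 0.37 e on C8 at the reactant end of the path and 0.42 e on C8 at the transition state. On the other end of the breaking bond I read 0.04 e on C3 at the reactant end of the path and -0.05 e on C3 at the transition state.

How far have the bonds come? The breaking bond stands at a C8-C3 bond order of 0.39. C8-C3 has covered 60% of the way to its product bond order. The other three changing bonds stand at a C8-C2 bond order of 1.31, a C5-C3 bond order of 1.28 and a C2-C5 bond order of 1.41. On the position along the path, the blind forecast that the transition state would be central holds: the transition state is central.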